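`C[C:3](C)=[C:1]=O.Cl[C:2]#[CH:6]>>C[C:3]1(C)[C:1](=O)[CH:6]=[C:2]1Cl`

`C[C:3](C)=[C:1]=O.COC[C:2]#[CH:6]>>COC[C:2]1=[CH:6][C:1](=O)[C:3]1(C)C`

The two reactions shown share their class: either one, taken from left to right as drawn, is a [2+2] cycloaddition of a ketene with an alkyne to a cyclobutenone.

The single change between the two structures is the group on C2: a chlorine atom in the chloro member, a methoxymethyl group in the methoxymethyl member. The left-hand side of each reaction holds two separate molecules: the ketene, with two methyl groups on C3, C3 double-bonded to C1 and C1 double-bonded to oxygen, and the alkyne, with its triple bond C6-C2 and a hydrogen on C6. The right-hand side of each holds one molecule, a cyclobutenone with a four-membered ring. The ring runs from C3 to C1 to C6 to C2 and back to C3. Two new bonds close it, C3-C2 and C1-C6. What is gone is the double bond between C3 and C1, a single bond on the right-hand side, and the triple bond between C6 and C2, a double bond there. The changed group stands directly on C2, an atom whose bonds change, on both sides of both reactions. In the chloro member the chlorine atom itself is bonded to C2. In the methoxymethyl member a methylene carbon is bonded to C2, and the oxygen and its methyl group lie beyond that carbon.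

A difference of 1.0 kcal/mol or less is too close to call; above that, the lower reaction energy is the more negative or less positive one; the structures of reactants and products were optimised once, at B3LYP-D3(BJ)/def2-SVP, and both levels use them; gas phase and electronic energy are common to the four reaction energies; right-hand side less left-hand side, taken between the separate, relaxed molecules of the two sides: that is either member's reaction energy.

For the reaction energy at B3LYP/def2-SVP the calculation returns -49.2 kcal/mol for the chloro member and -40.8 kcal/mol for the methoxymethyl member; the chloro member's reaction energy is the lower of the two, by 8.4 kcal/mol.

At B3LYP-D3(BJ)/def2-SVP the reaction energy of the chloro member is -55.1 kcal/mol and that of the methoxymethyl member -47.9 kcal/mol; the difference comes to 7.2 kcal/mol, and the lower value belongs to the chloro member.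

On paper, the methoxymethyl member's reaction forwards and the chloro member's backwards add up to an exchange, whose energy is the methoxymethyl member's reaction energy less the chloro member's.

The step from B3LYP/def2-SVP to B3LYP-D3(BJ)/def2-SVP changes the reaction energy of the chloro member by -5.9 kcal/mol and that of the methoxymethyl member by -7.1 kcal/mol; the difference between the two changes by 1.2 kcal/mol, from +8.4 kcal/mol to +7.2 kcal/mol.

Within the class (63 counted pairs from 55 reactions), this change of level shifts a reaction energy by 5.4 kcal/mol and the difference within a pair by 0.8 kcal/mol, median sizes; in eight pairs out of ten the difference changes by at most 1.4 kcal/mol; a lower member is named at B3LYP/def2-SVP in 57 pairs; at B3LYP-D3(BJ)/def2-SVP that member stays lower in 53, gives way in none, and the call is too close in 4; this pair is part of that count.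

Looking ahead to the next pair of this class, take the difference at B3LYP-D3(BJ)/def2-SVP to be its value at B3LYP/def2-SVP: within 1.4 kcal/mol of that value eight times out of ten; the lower member stays the lower in 53 of 57 pairs that can be ranked; the 0.8 kcal/mol of a difference compares with 5.4 kcal/mol for a reaction energy on its own: at least double; what is measured is the change of level, not the error of either level.

Carried over unchanged, this pair's difference would be off by 1.2 kcal/mol, within the 1.4 kcal/mol allowed; and the chloro member keeps the lower reaction energy from B3LYP/def2-SVP to B3LYP-D3(BJ)/def2-SVP.

How often such an estimate holds was counted on some computed cases of the class; for further cases it may hold less often.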